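Look at the groups on and next to the reacting atoms in `C1C[C:8](=[O+:9][O-:1])C1.Fc1c(F)c(F)c(C[OH:5])c(F)c1F>>Fc1c(F)c(F)c(C[O:5][C:8]2([O:9][OH:1])CCC2)c(F)c1F`. As drawn, from left to right, this step is an addition of the O-H bond of a single water or alcohol molecule across a carbonyl oxide, computed in the gas phase.

What do you find on the left? The first molecule, `[O-:1][O+:9]=[C:8]1CCC1`, holds a four-membered carbon ring. C8 is one of its atoms, flanked by two ring methylene groups, and its third neighbour is O9, joined through a double bond. O9 carries a positive formal charge and is bonded onward to O1, a terminal oxygen with a negative formal charge. That molecule is the carbonyl oxide of cyclobutanone.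

And its partner? This is `[OH:5]Cc1c(F)c(F)c(F)c(F)c1F`, pentafluorobenzyl alcohol: a benzene ring with five fluorine atoms and one methylene group. That methylene group carries the hydroxyl oxygen O5, and O5 carries H5.

Now the right side, where a single molecule stands: `[OH:1][O:9][C:8]1([O:5]Cc2c(F)c(F)c(F)c(F)c2F)CCC1`. Which bonds are new? C8-O5 forms, joining the two molecules, and O1-H5 forms. Which bond is gone? O5-H5 breaks, as H5 passes from O5 to O1. C8-O9 drops to a single bond, and the product has no formal charges on O9 or O1.

What sits at C8 in the product? You count four single bonds: two to ring carbons, one to O5 and one to O9. O5 bears the pentafluorobenzyl group. O9 leads on to O1, which ends in H5, and these three atoms make up a hydroperoxide group.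

Each reaction energy is taken between the separate, relaxed molecules of the two sides; the comparison is of electronic energies in the gas phase; the two levels differ in how the energy is computed, not in the structures: the geometries are those of B3LYP-D3(BJ)/def2-SVP. From B3LYP/def2-SVP to B3LYP-D3(BJ)/def2-SVP this step's reaction energy goes from -44.9 kcal/mol to -52.8 kcal/mol; that is a shift of -7.9 kcal/mol. Within the class, over 124 counted steps, the same change of level shifts the reaction energy by -4.9 kcal/mol in the median, by -6.9 kcal/mol to -2.9 kcal/mol in eight of ten; this step is not among those counted; it lies under that span. For a further step in this class, take 4.9 kcal/mol off its reaction energy at B3LYP/def2-SVP to estimate the one at B3LYP-D3(BJ)/def2-SVP, usually to within 2.0 kcal/mol (how far that span reaches from its median); what the margin covers is the shift's spread among the counted steps, not the error of either level. For this step the rule yields -44.9 kcal/mol less 4.9 kcal/mol, that is -49.8 kcal/mol, where B3LYP-D3(BJ)/def2-SVP gives -52.8 kcal/mol, a gap of 3.0 kcal/mol, outside the margin; if the 4.9 kcal/mol is left out, the gap comes to 7.9 kcal/mol.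

How often such an estimate holds was counted on some computed cases of the class; for further cases it may hold less often.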